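Start with the drawing, `C[C:4]1(C)[S:9][CH:3]=[CH:7][CH:8]=[C:6]1c1ccc(Br)cc1>>C[C:4](C)=[C:6](c1ccc(Br)cc1)/[CH:8]=[CH:7]\[CH:3]=[S:9]`, and look at what sits on the reacting atoms. C4 carries two methyl groups and is bonded to S9. Its neighbour C6 carries the bromophenyl group. C3, C7 and C8 each carry one hydrogen.

What happens to this ring? As drawn, from left to right, this step is a six-electron ring opening of a 2H-thiopyran, in which the bond from sulfur to the saturated ring carbon breaks, to an open-chain thiocarbonyl compound with a cis middle double bond. Read the two drawings side by side. S9-C4 breaks. S9-C3, C4-C6 and C8-C7 each rise to a double bond. C6-C8 and C7-C3 each drop to a single bond.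

What should this trade cost you? The forecaster reasoned that a carbon-sulfur double bond would be a poor payoff because carbon overlaps badly with the larger sulfur. It reasoned that this would push the opening uphill. The forecaster thought that the well-substituted alkene at C4 and the aryl conjugation at C6 would pay back part of that cost. The forecaster expected the closed ring to remain the more stable form.

And the climb? The forecaster pictured a well delocalized saddle point. It reasoned that the bond being broken would be a soft one. The forecaster thought that the tertiary C4 centre should help stabilise the stretching bond. It expected the barrier to lie above the reaction energy.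

You need a convention before any energy. Unless something else is named, barriers are counted from the reactant at its lowest located minimum and given in electronic energy, in the gas phase, at ωB97M-V/def2-TZVP//B3LYP-D3(BJ)/def2-SVP. The calculation gives a 30.6 kcal/mol barrier at ωB97M-V/def2-TZVP//B3LYP-D3(BJ)/def2-SVP in the gas phase, in electronic energy, above the reactant at its lowest located minimum. The blind forecast of 31.0 kcal/mol for the barrier in electronic energy above the reactant at its lowest located minimum at ωB97M-V/def2-TZVP//B3LYP-D3(BJ)/def2-SVP in the gas phase turned out 0.4 kcal/mol too high, which counts as a hit.

From where do you count? Take the other starting point, and you get a 30.6 kcal/mol barrier at ωB97M-V/def2-TZVP//B3LYP-D3(BJ)/def2-SVP in the gas phase, in electronic energy, above the minimum at the reactant end of the path.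

What does the level of theory do? On the geometries optimised at B3LYP-D3(BJ)/def2-SVP, the saddle point's and those of the minima on both sides, the barrier in electronic energy above the reactant at its lowest located minimum in the gas phase comes to 22.6 kcal/mol at B3LYP-D3(BJ)/def2-SVP, 21.9 kcal/mol at B3LYP-D3(BJ)/6-31G(d), 26.8 kcal/mol at PBE0-D3(BJ)/def2-SVP, 27.6 kcal/mol at PBE0-D3(BJ)/def2-TZVP and 30.6 kcal/mol at ωB97M-V/def2-TZVP. Now set each one beside the level of the geometry. From B3LYP-D3(BJ)/def2-SVP to B3LYP-D3(BJ)/6-31G(d)//B3LYP-D3(BJ)/def2-SVP the barrier, counted from the reactant at its lowest located minimum, moves by 0.7 kcal/mol: the two values count as about the same; both barriers are in electronic energy in the gas phase. Next, from B3LYP-D3(BJ)/def2-SVP to PBE0-D3(BJ)/def2-SVP//B3LYP-D3(BJ)/def2-SVP the barrier, counted from the reactant at its lowest located minimum, rises by 4.2 kcal/mol; both barriers are in electronic energy in the gas phase. In the remaining comparison, from B3LYP-D3(BJ)/def2-SVP to PBE0-D3(BJ)/def2-TZVP//B3LYP-D3(BJ)/def2-SVP the barrier, counted from the reactant at its lowest located minimum, rises by 5.0 kcal/mol; both barriers are in electronic energy in the gas phase.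

What happens once a continuum surrounds the molecule? Going from the gas phase to a conductor-like polarizable continuum model of toluene at B3LYP-D3(BJ)/def2-SVP, in electronic energy, moves the barrier, counted from the reactant at its lowest located minimum, by 0.1 kcal/mol: the two values count as about the same, and going from the gas phase to the SMD (solvation model based on density) continuum model of toluene at B3LYP-D3(BJ)/def2-SVP, in electronic energy, moves the barrier, counted from the reactant at its lowest located minimum, by 0.5 kcal/mol: the two values count as about the same. For the other solvent, going from the gas phase to a conductor-like polarizable continuum model of acetonitrile at B3LYP-D3(BJ)/def2-SVP, in electronic energy, moves the barrier, counted from the reactant at its lowest located minimum, by 0.4 kcal/mol: the two values count as about the same, and going from the gas phase to the SMD (solvation model based on density) continuum model of acetonitrile at B3LYP-D3(BJ)/def2-SVP, in electronic energy, moves the barrier, counted from the reactant at its lowest located minimum, by 0.4 kcal/mol: the two values count as about the same.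

Where does the step lead? The step has a 23.8 kcal/mol reaction energy at ωB97M-V/def2-TZVP//B3LYP-D3(BJ)/def2-SVP in the gas phase, in electronic energy, between the minima at the two ends of the path. It shows an 18.6 kcal/mol reaction energy at B3LYP-D3(BJ)/def2-SVP in the gas phase, in electronic energy, between the minima at the two ends of the path. It also has a 19.2 kcal/mol reaction energy at ωB97M-V/def2-TZVP//B3LYP-D3(BJ)/def2-SVP in the gas phase, in electronic energy, between the reactant and the product, each at its lowest located minimum. The blind forecast of 12.0 kcal/mol for the reaction energy in electronic energy between the reactant and the product, each at its lowest located minimum at ωB97M-V/def2-TZVP//B3LYP-D3(BJ)/def2-SVP in the gas phase turned out 7.2 kcal/mol too low.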